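Let us start with what the board shows. Here is the bromo member as drawn: `Br[c:6]1[cH:4][cH:8]o[cH:5]1.C[N:9]=[O:7]>>C[N:9]1[C@@H:8]2O[C@@H:5]([C:6](Br)=[CH:4]2)[O:7]1`. The furan `Br[c:6]1[cH:4][cH:8]o[cH:5]1` meets the nitroso compound `C[N:9]=[O:7]`, and two bonds form, C8-N9 and C5-O7. We read the ring around from the oxygen: C5, C6, C4, C8 and back to the oxygen, which stays as a bridge in the product. Drawn from end to end, C4-C6 rises to a double bond, while C8-C4 and C6-C5 drop to single bonds. N9-O7 drops to a single bond as well.

The group that we vary sits on C6: bromine here, and a methoxy group in the other member, `CO[c:6]1[cH:4][cH:8]o[cH:5]1`. C6 forms no new bond of its own. It stands directly beside C5, the carbon that bonds to O7. The nitroso partner and the rest of the ring are the same in both members.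

Before any number, we can ask what the structures alone would lead someone to say. The forecaster reasoned that the nitroso partner would be strongly electrophilic and that the barrier would fall as the furan grew richer in electrons. It reasoned that the methoxy group on C6 would feed electron density into C5 and raise the frontier orbital of the whole diene. It expected bromine to drain a little electron density from the ring through its inductive pull. The forecaster concluded that the methoxy furan should have the lower barrier and that the gap between the two should be clear.

Unless something else is named, barriers are counted from the separated molecules and given in electronic energy, in the gas phase, at ωB97M-V/def2-TZVP//B3LYP-D3(BJ)/def2-SVP. The members are compared by their exo transition states, and the endo ones are left out. As to the ordering of the pair, the blind forecast that the methoxy member would have the lower barrier holds: the barrier in electronic energy above the separated molecules at ωB97M-V/def2-TZVP//B3LYP-D3(BJ)/def2-SVP in the gas phase for the bromo member, 22.4 kcal/mol, is higher than that for the methoxy member, 18.7 kcal/mol. The blind forecast of 2.5 kcal/mol for the gap by which the methoxy member would lie below the other, both barriers taken in electronic energy above the separated molecules at ωB97M-V/def2-TZVP//B3LYP-D3(BJ)/def2-SVP in the gas phase, came out 1.2 kcal/mol too small, which counts as a hit. Set side by side, the barrier in electronic energy above the separated molecules at ωB97M-V/def2-TZVP//B3LYP-D3(BJ)/def2-SVP in the gas phase of the bromo member lies 3.7 kcal/mol above that of the methoxy member.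

Now we look at the two transition states. For what comes now, bond orders are Wiberg bond orders in the IAO basis, at B3LYP-D3(BJ)/def2-SVP. The group stands beside C5. The bond to ask about at that carbon is C5-O7. Across the pair, the two members are about the same in the C5-O7 distance, the mean share of their change in bond order that the two forming bonds have made and the synchronicity, all at the transition state. The other new bond is C8-N9, at the carbon on the opposite side of the ring oxygen. C8-N9 at the transition state of the methoxy member, 1.78 Å, is longer than that bond at the transition state of the bromo member, 1.73 Å. Each member also has its own balance between the two bonds: C8-N9 is further along than C5-O7 at the transition state of the bromo member, and at the transition state of the methoxy member, C5-O7 is less advanced than C8-N9. As for the place of the saddle point on the path, the transition state is central in both members.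

We can also look at where the step ends, in the bridged product, and there the reaction energy in electronic energy between the separate, relaxed molecules of the two sides at ωB97M-V/def2-TZVP//B3LYP-D3(BJ)/def2-SVP in the gas phase for the bromo member, -8.5 kcal/mol, is higher than that for the methoxy member, -12.7 kcal/mol. We close on the board with the method used for the geometries, where the barrier in electronic energy above the separated molecules at B3LYP-D3(BJ)/def2-SVP in the gas phase for the bromo member, 16.0 kcal/mol, is higher than that for the methoxy member, 12.0 kcal/mol.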